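You have two molecules here, and the thing to read off them is what sits on their reacting atoms: `C=[C:6](C)[C:2](=O)O.C[NH:9]C>>C[N:9](C)[C:2](=O)O.C=[CH:6]C`. A carbon-hydrogen bond forms, a carbon-nitrogen bond forms, a carbon-carbon bond breaks and a hydrogen-nitrogen bond breaks: this pattern the step shares with the other members of its class, steps that start from two molecules, all from a public data set, all recomputed at one level. The class takes in which changing bonds share an atom and leaves out all else in a structure; in size the members go up to 10 non-hydrogen atoms.

What do you see on the left? One molecule is methacrylic acid. Its C6 is an alkene carbon: it carries a methyl group, a methylene end joined by a double bond, and a single bond to C2, the carbon of the carboxylic acid group. C2 carries a carbonyl oxygen and a hydroxyl group. The partner is dimethylamine, and its N9 carries two methyl groups and one hydrogen, H9. Which bonds change? N9-H9 breaks and C2-C6 breaks, while H9-C6 forms and N9-C2 forms. And what shape do the reacting atoms take at the saddle point? There C2, C6, H9 and N9 form a ring of four atoms. What is new on the right? The new N9-C2 bond gives dimethylcarbamic acid, whose C2 now bears the dimethylamino group beside its carbonyl oxygen and hydroxyl group. The new H9-C6 bond gives propene, whose C6 now bears the former H9 beside its methyl group and methylene end.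

B3LYP-D3(BJ)/def2-SVP, gas phase, for energies, geometries and harmonic frequencies alike; in this class two molecules meet at the saddle point, and both barriers count from the separated molecules. At absolute zero the vibrations still hold energy, the zero-point energy; its change up to the saddle point corrects the electronic barrier. For this step the calculation gives 61.1 kcal/mol in electronic energy and 58.6 kcal/mol with zero-point energy: its correction is -2.5 kcal/mol. The class is counted over 88 steps: their median correction is -1.9 kcal/mol, and four in five of them fall between -2.9 kcal/mol and -0.5 kcal/mol; the step told here lies inside that range. With only the electronic barrier of a further step in hand: take off 1.9 kcal/mol, keep 1.4 kcal/mol as margin; at least four of five counted steps lay inside. 61.1 kcal/mol less 1.9 kcal/mol leaves 59.2 kcal/mol; computed: 58.6 kcal/mol; the gap, 0.6 kcal/mol, lies inside the margin.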